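`FC(F)c1cccc[n:7]1.C[C:5]1(C(F)(F)F)[O:9][O:1]1`

I start with what sits around the reacting atoms. N7 is the ring nitrogen of a pyridine, and the ring carbon beside it carries a difluoromethyl group. C5 closes a three-membered ring with O9 and O1. C5 also carries a methyl group and a trifluoromethyl group. I write the step out: `FC(F)c1cccc[n:7]1.C[C:5]1(C(F)(F)F)[O:9][O:1]1>>FC(F)c1cccc[n+:7]1[O-:9].C[C:5](C(F)(F)F)=[O:1]`.

As drawn, from left to right, this step is an oxidation of a pyridine at nitrogen to its N-oxide by a dioxirane.

Now I commit to the bonds. N7-O9 forms. O9-O1 breaks. O9-C5 breaks. O1-C5 rises to a double bond. So O9 ends up on N7, and C5 and O1 remain as a ketone.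

What height of barrier would the structures suggest? The forecaster reasoned that the trifluoromethyl group should make the peroxide oxygens more electrophilic. It expected that group to lower the barrier. The forecaster expected the difluoromethyl group to make the lone pair on N7 less available, and it thought the group would also obstruct the approach. The forecaster judged that these opposite pushes would set the height of the barrier.

And the energy of the step? The forecaster reasoned that losing the weak oxygen-oxygen bond should pay heavily. It expected a strong nitrogen-oxygen bond and a carbonyl to make the step strongly exothermic. It thought both substituents should matter only in second place.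

Now I need energies. The level is ωB97M-V/def2-TZVP//B3LYP-D3(BJ)/def2-SVP in the gas phase, the energies are given in electronic energy and a barrier is counted from the separated molecules, unless something else is named. For the climb I get a barrier of 15.3 kcal/mol at ωB97M-V/def2-TZVP//B3LYP-D3(BJ)/def2-SVP in the gas phase, in electronic energy, above the separated molecules. The blind forecast of 12.0 kcal/mol for the barrier in electronic energy above the separated molecules at ωB97M-V/def2-TZVP//B3LYP-D3(BJ)/def2-SVP in the gas phase lies 3.3 kcal/mol under the calculated value.

Where do I count from? Up to now, the zero has been the separated molecules. From the complex, I find a barrier of 21.3 kcal/mol at ωB97M-V/def2-TZVP//B3LYP-D3(BJ)/def2-SVP in the gas phase, in electronic energy, above the complex of the two partners. I can also set the two zeros side by side at the level of the geometries. Counted from the complex of the two partners the barrier in electronic energy at B3LYP-D3(BJ)/def2-SVP in the gas phase is 10.1 kcal/mol higher than counted from the separated molecules. Keep basis-set superposition in mind: with a double-zeta basis, partners that sit close use each other's basis functions, so the complex and the saddle point both come out a few kcal/mol too low relative to the separated molecules.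

Now I hold the structures still and change only the method. In the calculation, with the saddle point and the minima on both sides kept as optimised at B3LYP-D3(BJ)/def2-SVP, the barrier in electronic energy above the separated molecules in the gas phase comes to 2.7 kcal/mol at B3LYP-D3(BJ)/def2-SVP, 8.9 kcal/mol at B3LYP/6-31G(d), 14.4 kcal/mol at M06-2X/6-311+G(d,p), 10.9 kcal/mol at PBE0-D3(BJ)/def2-TZVP and 15.3 kcal/mol at ωB97M-V/def2-TZVP. I compare each with the level that made the geometries. From B3LYP-D3(BJ)/def2-SVP to B3LYP/6-31G(d)//B3LYP-D3(BJ)/def2-SVP the barrier, counted from the separated molecules, rises by 6.2 kcal/mol; both barriers are in electronic energy in the gas phase. I go on to the next one, and from B3LYP-D3(BJ)/def2-SVP to M06-2X/6-311+G(d,p)//B3LYP-D3(BJ)/def2-SVP the barrier, counted from the separated molecules, rises by 11.7 kcal/mol; both barriers are in electronic energy in the gas phase. One comparison remains: from B3LYP-D3(BJ)/def2-SVP to PBE0-D3(BJ)/def2-TZVP//B3LYP-D3(BJ)/def2-SVP the barrier, counted from the separated molecules, rises by 8.2 kcal/mol; both barriers are in electronic energy in the gas phase.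

Last, I ask where the step leads. The geometry's own level gives a -34.7 kcal/mol reaction energy at B3LYP-D3(BJ)/def2-SVP in the gas phase, in electronic energy, between the minima at the two ends of the path. My main level gives a -28.8 kcal/mol reaction energy at ωB97M-V/def2-TZVP//B3LYP-D3(BJ)/def2-SVP in the gas phase, in electronic energy, between the minima at the two ends of the path. I also note a -26.5 kcal/mol reaction energy at ωB97M-V/def2-TZVP//B3LYP-D3(BJ)/def2-SVP in the gas phase, in electronic energy, between the separate, relaxed molecules of the two sides. As for where the step ends, the blind forecast of -42.0 kcal/mol for the reaction energy in electronic energy between the separate, relaxed molecules of the two sides at ωB97M-V/def2-TZVP//B3LYP-D3(BJ)/def2-SVP in the gas phase lies 15.5 kcal/mol under the calculated value.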